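Student: How far does the barrier of this step differ from one level of theory to the next?

Tutor: Let us begin with the drawing itself and read it slowly: `C[c:1]1[n:2][n:11][cH:5][n:9][n:4]1.Cl[C:10]#[CH:3]>>C[C@@:1]12[N:2]=[N:11][C@@H:5]([N:9]=[N:4]1)[C:10](Cl)=[CH:3]2`. The six-membered ring holds four nitrogen atoms and two carbon atoms. C1 bears the methyl group, and its ring neighbours are N2 and N4. C5 bears a hydrogen, and its ring neighbours are N11 and N9. In the partner, C10 bears the chlorine and C3 bears a hydrogen. Two bonds form, C1-C3 and C5-C10, so the ring carbon with the methyl group meets the alkyne carbon with the hydrogen, and the ring carbon with the hydrogen meets the alkyne carbon with the chlorine. In the product as drawn, N4-N9 and N2-N11 each rise to a double bond, while C1-N4 and N9-C5 each drop to a single bond and C3-C10 drops from a triple to a double bond. The step drawn here, read from left to right, is a Diels-Alder reaction of an azine with an alkyne.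

The saddle point of this step and the minima on both sides were optimised at B3LYP-D3(BJ)/def2-SVP. Every other level here is a single point on those geometries. Three questions are open. What does going from the geometry's own level to another do to the barrier? How high is the barrier at each level? And what is the reaction energy at each?

For what comes next, energies are given in electronic energy at B3LYP-D3(BJ)/def2-SVP in the gas phase and a barrier is counted from the separated molecules, unless something else is named.

We take one functional after another, and within a functional one basis set after another. For the opening single point, from B3LYP-D3(BJ)/def2-SVP to PBE0-D3(BJ)/def2-SVP//B3LYP-D3(BJ)/def2-SVP the barrier, counted from the separated molecules, falls by 2.4 kcal/mol; both barriers are in electronic energy in the gas phase. Next the basis set changes while that functional stays: from B3LYP-D3(BJ)/def2-SVP to PBE0-D3(BJ)/def2-TZVP//B3LYP-D3(BJ)/def2-SVP the barrier, counted from the separated molecules, moves by 0.7 kcal/mol: the two values count as about the same; both barriers are in electronic energy in the gas phase. With a third functional, on the basis set of the geometry's own level, from B3LYP-D3(BJ)/def2-SVP to ωB97X-D/def2-SVP//B3LYP-D3(BJ)/def2-SVP the barrier, counted from the separated molecules, rises by 4.7 kcal/mol; both barriers are in electronic energy in the gas phase. Now the basis set changes on that third functional: from B3LYP-D3(BJ)/def2-SVP to ωB97X-D/6-311+G(d,p)//B3LYP-D3(BJ)/def2-SVP the barrier, counted from the separated molecules, rises by 4.9 kcal/mol; both barriers are in electronic energy in the gas phase.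

Now the barriers themselves, in the same order. Our starting value is a barrier that comes to 15.7 kcal/mol above the separated molecules, in electronic energy at B3LYP-D3(BJ)/def2-SVP in the gas phase. The opening single point gives a barrier that comes to 13.3 kcal/mol above the separated molecules, in electronic energy at PBE0-D3(BJ)/def2-SVP//B3LYP-D3(BJ)/def2-SVP in the gas phase. The next one has a barrier that comes to 15.0 kcal/mol above the separated molecules, in electronic energy at PBE0-D3(BJ)/def2-TZVP//B3LYP-D3(BJ)/def2-SVP in the gas phase. With the third functional comes a barrier that comes to 20.4 kcal/mol above the separated molecules, in electronic energy at ωB97X-D/def2-SVP//B3LYP-D3(BJ)/def2-SVP in the gas phase. Its partner level has a barrier that comes to 20.6 kcal/mol above the separated molecules, in electronic energy at ωB97X-D/6-311+G(d,p)//B3LYP-D3(BJ)/def2-SVP in the gas phase. One further level, M06-2X/6-31G(d), enters here, with a barrier that comes to 16.8 kcal/mol above the separated molecules, in electronic energy at M06-2X/6-31G(d)//B3LYP-D3(BJ)/def2-SVP in the gas phase.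

Now the two ends of the path, taken in that order once again. Our starting value for the whole step is a -44.8 kcal/mol reaction energy between the separate, relaxed molecules of the two sides, in electronic energy at B3LYP-D3(BJ)/def2-SVP in the gas phase. The opening single point gives a -53.3 kcal/mol reaction energy between the separate, relaxed molecules of the two sides, in electronic energy at PBE0-D3(BJ)/def2-SVP//B3LYP-D3(BJ)/def2-SVP in the gas phase. The next one has a -50.3 kcal/mol reaction energy between the separate, relaxed molecules of the two sides, in electronic energy at PBE0-D3(BJ)/def2-TZVP//B3LYP-D3(BJ)/def2-SVP in the gas phase. With the third functional comes a -46.2 kcal/mol reaction energy between the separate, relaxed molecules of the two sides, in electronic energy at ωB97X-D/def2-SVP//B3LYP-D3(BJ)/def2-SVP in the gas phase. Its partner level has a -45.6 kcal/mol reaction energy between the separate, relaxed molecules of the two sides, in electronic energy at ωB97X-D/6-311+G(d,p)//B3LYP-D3(BJ)/def2-SVP in the gas phase. The walk ends with a -48.5 kcal/mol reaction energy between the separate, relaxed molecules of the two sides, in electronic energy at M06-2X/6-31G(d)//B3LYP-D3(BJ)/def2-SVP in the gas phase.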